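A: Here is the step as drawn: `c1ccc(c(/[CH:4]=[CH:6]/C(c2ncccc2)=O)c1)O.[cH:5]1o[cH:2][cH:8][cH:9]1>>c1cccc(n1)C([C@@H:6]1[C@@H:4](c2c(cccc2)O)[C@@H:5]2O[C@H:2]1[CH:8]=[CH:9]2)=O`. The substrate carries an alkene, C6-C4, with a ketone on C6 and a hydroxyphenyl ring on C4. The ketone also bears a pyridine ring. The furan has four ring carbons, and C5 and C2 are the two joined to its oxygen.

B: What is new in the product?

A: C4-C5 forms and C6-C2 forms. C6-C4 drops to a single bond. C5-C9 drops to a single bond, C8-C2 falls to a single bond, and C9-C8 turns into a double bond. The furan oxygen now bridges C5 and C2. Read left to right, the step is a Diels-Alder reaction.

B: What would someone reason from these structures?

A: The forecaster was given the structures, the bonds that change, the method and what was asked, but no number. The forecaster reasoned that the acyl group and its pyridine ring should activate the alkene. It expected the furan to give up its ring stabilisation, so that the barrier should gain little from any driving force. The forecaster argued that the conjugation of the aryl group on C4 would be lost at the saddle point. With no metal bound to the pyridine and ketone, activation should stay limited. The forecaster judged that dispersion contact between the furan and the aromatic rings should lower the value.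

B: And the geometry?

A: The forecaster reasoned that C4 should be the electrophilic end of the alkene because attack there would place negative charge on C6 and the carbonyl. It expected C4-C5 to be the tighter bond at the saddle point and C6-C2 to be clearly looser. It thought the aryl group and its hydroxy group should temper that difference.

B: What stands behind the calculation?

A: Behind both energies and geometries stands OrbMol v2 (a neural network potential). The potential aims to copy ωB97M-V with def2-TZVPD. Geometries and energies both include a correction from a small network taught on similar steps at the potential's target DFT level. Barriers are counted from the isolated molecules, in gas-phase electronic energy.

B: How high is the climb, then?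

A: The calculation finds an 18.1 kcal/mol barrier. The blind guess of 17.0 kcal/mol for the barrier ended up 1.1 kcal/mol too low. The path began from one starting conformer.

B: And the balance between the two sides?

A: Comparing them gives a reaction energy of -10.2 kcal/mol between the isolated, relaxed molecules of both sides.

B: Which bonds carry the change at the transition state?

A: The charges and the Wiberg bond orders were taken from GFN2-xTB. The alkene of the substrate shows a bond order of 1.36 for C6-C4 in the transition structure. Within the furan ring there are a bond order of 1.26 for C5-C9, a bond order of 1.57 for C9-C8 and a bond order of 1.30 for C8-C2. The new bonds come in with a bond order of 0.42 for C4-C5 and a bond order of 0.32 for C6-C2.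

B: Has charge moved between the two molecules?

A: The substrate has taken up electron density at the saddle point, and the furan has given up electron density at the saddle point.

B: What are the distances for the new bonds?

A: The bridged ring shows C4-C5 measuring 1.57 Å at the end of the path and a C6-C2 distance of 1.57 Å at the product end of the path. The optimised saddle geometry has a C4-C5 distance of 2.02 Å at the saddle. The guess of 2.05 Å for C4-C5 ended up 0.03 Å too long. The other new bond stands with C6-C2 at 2.17 Å at the saddle. The guess of 2.45 Å for C6-C2 was 0.28 Å too long. The carbonyl group on the alkene lies away from the diene (exo), and the other approach is not told here.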